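How high is the barrier when this molecule carries one of its aryl rings around a single bond? Before any number appears, we stand at the board and read the drawing.

`O(c1ccc(/C=N/N=[c:11]2/[n:9](-[c:7]3[cH:4]cc(C)cc3)[c:10](-[c:3]3[cH:2]c(cc[c:1]3[OH:5])O)[cH:12]s2)cc1)C`

We take the moving part to be C3-C10, the bond that joins the hydroxy-bearing benzene ring to the ring holding sulfur, C12, C11 and N9. A further hydroxy group sits on the benzene carbon bonded to C2, away from the moving part, and a methoxyphenyl group reaches C11 through a chain of carbon and nitrogen atoms. C7 is the ring carbon of the methylphenyl group on N9. Geometries and energies are those of OrbMol v2, which is a neural network potential. Around C3-C10, N9 bears an aryl ring, C12 bears a hydrogen, C1 bears a hydroxy group and C2 bears a hydrogen. The motion is a biaryl-type turn through the plane. Going through the plane brings C1 past C12 and C2 past N9.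

The forecaster reasoned that the methylphenyl ring on N9 sat almost perpendicular to the ring carrying it, which left the benzene ring at C10 no comfortable way to lie flat. It pictured a strongly twisted start, with the aryl rings stacked edge-on and the hydrogen of the hydroxy group on C1 leaning toward the electron cloud of the methylphenyl ring for a little extra stabilisation. In the flat form it saw the kinder arrangement, with that hydroxy group facing the small hydrogen on C12 and only H2 facing N9 and its aryl group. The main strain, it judged, came from H2 pressing on C7, eased by the outward splay of the bonds leaving the ring that holds N9. It counted the oxygen near the hydrogen on C12 as a mild contact, perhaps weakly attractive once the hydroxy hydrogen turned away, and it let flattening regain some conjugation between the rings. With the neighbouring ring free to twist further and the bond angles free to open, it settled on a moderate barrier, part of which came from contact stabilisation lost at the start.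

We now set that reasoning aside and walk the calculated path, from the outset over the top to the finish. The potential approximates ωB97M-V in def2-TZVPD. We begin with the shape of the path. The angle between the two ring planes reads 0° at the top, against about 45° at the outset and about 45° at the finish. At the top the torsion C1-C3-C10-N9 comes to 180°. Where C1 passes C12, O5···H12 closes to 2.05 Å at the top, and where C2 passes N9, H2···C7 closes to 2.18 Å at the top. The angle C3-C10-C12 moves from 127° through 126° at the top to 127°. The group joined through N9-C7 turns as well.

We turn next to the energy. Gas-phase electronic energy is meant, counted from the starting minimum. The turn passes over a 5.8 kcal/mol barrier. The path started from one starting conformer. The end lies at 0.0 kcal/mol against the start, which counts as level. The passage with C1 facing N9 was not computed.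

We go back to the forecast on the board and set its calls beside these results. On the barrier the forecaster offered 6.0 kcal/mol, which is 0.2 kcal/mol too high. The guess for the twist at the start, 60°, lay about 15° too wide.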